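`C[C:7]1=[CH:4][CH:5]=[CH:8]C1.N#C[C:9](C#N)=[CH2:3]>>C[C@:7]12C[C@H:8]([CH:5]=[CH:4]1)[C:9](C#N)(C#N)[CH2:3]2`

`CO[C:7]1=[CH:4][CH:5]=[CH:8]C1.N#C[C:9](C#N)=[CH2:3]>>CO[C@@:7]12C[C@@H:8]([CH:5]=[CH:4]1)[C:9](C#N)(C#N)[CH2:3]2`

As drawn, from left to right, either reaction is a Diels-Alder reaction.

Both reactions share one partner and one set of bond changes. The partner is an ethylene whose C9 carries two cyano groups and whose other end, C3, is a methylene. It meets a cyclopentadiene ring, drawn with the double bonds C7-C4 and C5-C8 joined through C4-C5, and with an unlabelled ring methylene linking C7 and C8. In the methyl member and in the methoxy member alike, two bonds form, C7-C3 and C8-C9, and none breaks outright. C7-C4, C5-C8 and C3-C9 each drop to a single bond, and C4-C5 rises to a double bond. The one change between the members is the group on C7: a methyl group in the methyl member, and a methoxy group, bound through its oxygen, in the methoxy member. That group stands directly on a reacting atom, C7, which is one end of the new bond C7-C3. Each product is bicyclic: a new six-membered ring of C7, C4, C5, C8, C9 and C3, bridged across C7 and C8 by the former ring methylene. It keeps both cyano groups on C9 and the varied group on the bridgehead C7.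

Each structure is the one optimised at B3LYP-D3(BJ)/def2-SVP, whatever the level of its energy; the zero of both barriers is the separated molecules; gaps of 1.0 kcal/mol or less are left uncalled; the numbers compared are electronic energies in the gas phase. For the methyl member the barrier at M06-2X/def2-TZVP is 6.3 kcal/mol, for the methoxy member it is 8.4 kcal/mol: the two lie 2.1 kcal/mol apart, and the methyl member has the lower barrier. The methyl member comes to a barrier of 6.8 kcal/mol at ωB97M-V/def2-TZVP, the methoxy member to one of 8.8 kcal/mol, a gap of 2.0 kcal/mol with the methyl member as the lower. The barriers move by +0.5 kcal/mol for the methyl member and by +0.4 kcal/mol for the methoxy member between M06-2X/def2-TZVP and ωB97M-V/def2-TZVP; the methoxy member's barrier less the methyl member's makes a gap of +2.1 kcal/mol before the change and of +2.0 kcal/mol after, a move of 0.1 kcal/mol. Over 3,577 counted pairs, made of 3,821 reactions of this class, the sizes of the moves have these medians: 0.8 kcal/mol for a barrier, 0.2 kcal/mol for a gap; for eight of ten gaps the move is 0.3 kcal/mol or less; of the 1,957 pairs whose gap is called at M06-2X/def2-TZVP, the order is kept at ωB97M-V/def2-TZVP by 1,832, turned round by none and too close to call for 125; this pair is among those counted. Should a further pair of this class come up, the gap at M06-2X/def2-TZVP stands for the gap at ωB97M-V/def2-TZVP, give or take 0.3 kcal/mol in eight cases of ten; a single barrier is another matter: its median move, 0.8 kcal/mol, is at least twice the gap's, 0.2 kcal/mol; how true either level is lies outside these numbers. For this pair the gap's move is 0.1 kcal/mol: within the 0.3 kcal/mol of eight in ten; the pair's order holds: the methyl member has the lower barrier at M06-2X/def2-TZVP and at ωB97M-V/def2-TZVP.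

How often such an estimate holds was counted on some computed cases of the class; for further cases it may hold less often.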